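Let us start with what the two drawings give us. The lactones `O=[C:2]1[CH2:4][C@@H:7](c2ccccc2F)[O:9]1` and `CCC[C@H:7]1[CH2:4][C:2](=O)[O:9]1` share one four-membered ring, and each falls apart into ketene and an aldehyde. The ring atoms are C2, C4, C7 and O9, and C4-C7 and O9-C2 are the two bonds that break. Meanwhile C4-C2 and C7-O9 each rise to a double bond. The one change sits directly on C7, at one end of the breaking C4-C7 bond: the 2-fluorophenyl member has its aryl ring there, and the propyl member has its alkyl chain.

From the structures one would expect C7 to take on partial positive character as C4-C7 lengthens. The forecaster reasoned that a group able to feed electron density into C7 would lower the barrier. It thought a propyl chain would offer only weak donation. The forecaster argued that an aryl ring would spread the developing charge over its pi system. It judged that the ortho fluorine would blunt this somewhat but that the aryl effect would outweigh the fluorine penalty. The forecaster expected the 2-fluorophenyl member to have the lower barrier, with the gap somewhat reduced by the ortho fluorine.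

Energies are given in electronic energy at ωB97M-V/def2-TZVP//B3LYP-D3(BJ)/def2-SVP in the gas phase, unless something else is named, and a barrier is counted from the reactant at its lowest located minimum. On the direction: the blind forecast that the 2-fluorophenyl member would have the lower barrier holds: the barrier in electronic energy above the reactant at its lowest located minimum at ωB97M-V/def2-TZVP//B3LYP-D3(BJ)/def2-SVP in the gas phase for the propyl member, 57.8 kcal/mol, is higher than that for the 2-fluorophenyl member, 56.5 kcal/mol. The blind forecast of 3.0 kcal/mol for the gap by which the 2-fluorophenyl member would lie below the other, both barriers taken in electronic energy above the reactant at its lowest located minimum at ωB97M-V/def2-TZVP//B3LYP-D3(BJ)/def2-SVP in the gas phase, came out 1.7 kcal/mol too large, which counts as a hit. Put as one difference, the barrier in electronic energy above the reactant at its lowest located minimum at ωB97M-V/def2-TZVP//B3LYP-D3(BJ)/def2-SVP in the gas phase of the 2-fluorophenyl member lies 1.3 kcal/mol below that of the propyl member.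

Now we look at each transition state and take the bonds one at a time. By bond order is meant the Wiberg bond order in the IAO basis, at B3LYP-D3(BJ)/def2-SVP. We start at C7, and the bond to ask about there is C4-C7. The two members are about the same in the mean share of their change in bond order that the two breaking bonds have made and the share of its change in bond order that C4-C7 has made, all at the transition state. Next comes O9-C2, whose O9 is bonded to C7. The share of its change in bond order that O9-C2 has made at the transition state of the propyl member, 57%, is larger than that at the transition state of the 2-fluorophenyl member, 48%. How evenly do the two breaking bonds change in each member? The synchronicity at the transition state of the propyl member, 0.93, is larger than that at the transition state of the 2-fluorophenyl member, 0.82. The step ends at the separated ketene and aldehyde, and there the reaction energy in electronic energy between the separate, relaxed molecules of the two sides at ωB97M-V/def2-TZVP//B3LYP-D3(BJ)/def2-SVP in the gas phase for the propyl member, 31.5 kcal/mol, is higher than that for the 2-fluorophenyl member, 29.7 kcal/mol. Finally, the two barriers again: the barrier in electronic energy above the reactant at its lowest located minimum at B3LYP-D3(BJ)/def2-SVP in the gas phase for the 2-fluorophenyl member, 49.8 kcal/mol, is lower than that for the propyl member, 54.1 kcal/mol.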